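`CO[C:2](C)=[C:3]=O.FC(F)[CH:5]=[O:6]>>CO[C@@:2]1(C)[C:3](=O)[O:6][C@@H:5]1C(F)F`

`CO[C:2](C)=[C:3]=O.CCC[CH:5]=[O:6]>>CCC[C@H:5]1[C@:2](C)(OC)[C:3](=O)[O:6]1`

The two reactions drawn here belong to one class: read from left to right, each is a [2+2] cycloaddition of a ketene with a carbonyl compound to a beta-lactone.

One change separates the two drawings: the group on C5 is difluoromethyl in the difluoromethyl member and propyl in the propyl member. The ketene is the same molecule in both, with C2 double-bonded to C3 and C3 double-bonded to its own oxygen; C2 carries a methyl group and a methoxy group. The other partner is an aldehyde each time: C5 is the carbonyl carbon, O6 is its oxygen, and C5 has one hydrogen besides the varied group. Note for later: two bonds form, C2-C5 and C3-O6. No bond is drawn as breaking outright. C2-C3 drops to a single bond and C5-O6 drops to a single bond. The varied group sits directly on C5, a reacting atom that takes the new bond to C2 and stays attached to O6. The propyl group is an unbranched three-carbon chain joined by its end; the difluoromethyl group is one carbon bearing two fluorines and one hydrogen. Each product is a four-membered ring lactone. Its ring runs C2, C3, O6, C5, with the carbonyl oxygen outside the ring on C3, the methyl and methoxy groups on C2, and the varied group on C5.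

All barriers here are electronic energies in the gas phase; two barriers that lie 1.0 kcal/mol or less apart count as too close to call; a barrier means, for both members, the height above the separated molecules; the energies at both levels rest on the geometries optimised at B3LYP-D3(BJ)/def2-SVP. The difluoromethyl member's barrier stands at 15.7 kcal/mol and the propyl member's at 18.1 kcal/mol at B3LYP/def2-SVP; the difluoromethyl member's is the lower by 2.4 kcal/mol. At B3LYP-D3(BJ)/def2-SVP one finds a barrier of 8.7 kcal/mol for the difluoromethyl member and of 10.9 kcal/mol for the propyl member; the gap is 2.2 kcal/mol, and the lower barrier is the difluoromethyl member's. Going from B3LYP/def2-SVP to B3LYP-D3(BJ)/def2-SVP, the barrier of the difluoromethyl member moves by -7.0 kcal/mol, that of the propyl member by -7.2 kcal/mol; the propyl member's barrier less the difluoromethyl member's makes a gap of +2.4 kcal/mol before the change and of +2.2 kcal/mol after, a move of 0.2 kcal/mol. For the 461 pairs counted in this class, which 357 reactions make up, a single barrier moves by a median of 5.6 kcal/mol, the gap of a pair by a median of 0.7 kcal/mol, signs left aside; eight of ten gaps keep within 1.4 kcal/mol; counted over the 356 pairs whose gap is called at B3LYP/def2-SVP: the same order at B3LYP-D3(BJ)/def2-SVP in 318, the other order in 1, too close to call in 37; this pair is among those counted. Should a further pair of this class come up, the estimate of the gap at B3LYP-D3(BJ)/def2-SVP is the gap at B3LYP/def2-SVP, to within 1.4 kcal/mol in eight cases of ten; the barriers themselves move at least twice as far: 5.6 kcal/mol in the median against 0.7 kcal/mol; these numbers leave aside how near either level comes to the truth. Worked on this pair: a move of 0.2 kcal/mol, within the 1.4 kcal/mol that eight of ten keep; the order of the two holds, with the difluoromethyl member the lower at B3LYP/def2-SVP as at B3LYP-D3(BJ)/def2-SVP.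

How often such an estimate holds was counted on some computed cases of the class; for further cases it may hold less often.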